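`CC(C)/[CH:5]=[S+:6]/[O-:3].c1ccc([C:2]#[CH:7])nc1>>CC(C)[C@H:5]1[S:6][O:3][C:2](c2ccccn2)=[CH:7]1`

`CC(C)/[CH:5]=[S+:6]/[O-:3].CC(C)C[C:2]#[CH:7]>>CC(C)C[C:2]1=[CH:7][C@@H:5](C(C)C)[S:6][O:3]1`

One class holds both reactions shown: taken from left to right as drawn, either one is a 1,3-dipolar cycloaddition of a sulfine (a thiocarbonyl oxide) to an alkyne.

One group separates the two reactions: the substituent on C2, which is 2-pyridyl in the 2-pyridyl member and isobutyl in the isobutyl member. On the left-hand side of each member stand two molecules. One is the same sulfine in both, with an isopropyl group and one hydrogen on C5, a double bond from C5 to S6, and O3 on S6; S6 carries a positive formal charge and O3 a negative one. The other is a terminal alkyne, with a triple bond between C2 and C7 and a hydrogen on C7. On the right-hand side of each member stands one molecule, containing a ring of five atoms in the sequence C5, S6, O3, C2, C7. This side has two bonds that the left-hand side lacks, C5-C7 and O3-C2, and both formal charges are gone. C5-S6 drops to a single bond, and C2-C7 is a double bond where the alkyne has a triple bond. The changed group sits directly on C2, an atom whose bonds change: on an alkyne carbon at the left, on a ring carbon bonded to O3 and C7 at the right. The 2-pyridyl group is joined there through the ring carbon next to its nitrogen, the isobutyl group through its methylene carbon.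

Neither the kind of energy nor the medium changes: each number is an electronic reaction energy in the gas phase; for both members the reaction energy is taken between the separate, relaxed molecules of the two sides, right-hand side less left-hand side; the four numbers rest on the structures optimised at B3LYP-D3(BJ)/def2-SVP; lower means further towards the negative; at 1.0 kcal/mol or less apart, two reaction energies are too close to call.

The 2-pyridyl member has a reaction energy of -62.8 kcal/mol at B3LYP/def2-SVP, the isobutyl member one of -59.7 kcal/mol; the two differ by 3.1 kcal/mol, with the 2-pyridyl member the lower.

At B3LYP-D3(BJ)/def2-SVP the 2-pyridyl member shows a reaction energy of -70.8 kcal/mol, the isobutyl member one of -68.0 kcal/mol; the 2-pyridyl member's reaction energy is the lower of the two, by 2.8 kcal/mol.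

On paper, the isobutyl member's reaction forwards and the 2-pyridyl member's backwards add up to an exchange, whose energy is the isobutyl member's reaction energy less the 2-pyridyl member's.

Between B3LYP/def2-SVP and B3LYP-D3(BJ)/def2-SVP the shifts in reaction energy are -8.0 kcal/mol for the 2-pyridyl member, -8.3 kcal/mol for the isobutyl member; the difference between the two changes by 0.3 kcal/mol, from +3.1 kcal/mol to +2.8 kcal/mol.

From 461 reactions of this class 566 pairs were formed and counted: the median shift of a reaction energy is 8.4 kcal/mol in size, the median change of a difference 0.7 kcal/mol; eight in ten differences change by 1.3 kcal/mol or less; a lower member can be named at B3LYP/def2-SVP in 429 pairs: at B3LYP-D3(BJ)/def2-SVP the same member is lower in 390, the other in 1, and the call is too close in 38; this pair is part of that count.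

If a further pair from the class is to be judged, no correction is applied: the difference at B3LYP/def2-SVP is taken over at B3LYP-D3(BJ)/def2-SVP, and eight times out of ten that misses by 1.3 kcal/mol or less; of the 429 ranked pairs the ranking survives in 390; the 0.7 kcal/mol of a difference compares with 8.4 kcal/mol for a reaction energy on its own: at least double; the 1.3 kcal/mol reflects how the differences scatter, not how accurate either level is.

Carried over unchanged, this pair's difference would be off by 0.3 kcal/mol, within the 1.3 kcal/mol allowed; at B3LYP/def2-SVP as at B3LYP-D3(BJ)/def2-SVP, the lower reaction energy belongs to the 2-pyridyl member.

How often such an estimate holds was counted on some computed cases of the class; for further cases it may hold less often.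

A basis as small as def2-SVP describes oxidised sulfur poorly. B3LYP-D3(BJ)/def2-SVP puts the reaction energies too low: on the same geometries ωB97M-V/def2-TZVP gives -57.3 kcal/mol for the 2-pyridyl member and -55.0 kcal/mol for the isobutyl member.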